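Let us begin at the board with what the drawing gives us. One partner, `c1ccc(-[c:9]2nc[cH:8][n:4][n:2]2)nc1`, is a six-membered ring of three nitrogens and three carbons. C9 carries a pyridine ring through a carbon-carbon bond, and it has N2 on one side and the unlabelled ring nitrogen on the other. N2 is bonded to N4, N4 is bonded to C8, and C8 carries a hydrogen. The other partner, `[CH:5]#[C:3]OCC`, is a short alkyne: C3 carries the ethoxy group through its oxygen, C5 carries a hydrogen, and a triple bond joins the two.

We write the step out with its labels: `c1ccc(-[c:9]2nc[cH:8][n:4][n:2]2)nc1.CCO[C:3]#[CH:5]>>CCO[c:3]1[c:9](-c2ccccn2)nc[cH:8][cH:5]1.[N:4]#[N:2]`. Reading across, C9-C3 forms and C8-C5 forms. C9-N2 breaks and N4-C8 breaks, and N2 and N4 leave as dinitrogen, `N#N`. What stays is `CCO[c:3]1[cH:5][cH:8]cn[c:9]1-c1ccccn1`, a six-membered ring with one nitrogen, the ethoxy group on C3 and the pyridine ring on its neighbour C9.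

As drawn, from left to right, this step is a Diels-Alder reaction of a triazine or pyridazine with an alkyne in which dinitrogen leaves in the same kinetic step. From the saddle point the path followed at this level leads down to the aromatic ring and dinitrogen and passes the bicyclic adduct's geometry without stopping at a minimum.

We now have C9-C3, C8-C5, C9-N2 and N4-C8 to watch, and some open questions about them. Where does the transition state lie? 16% of the stretch of the path in which the bonds change lies before the transition state. Before we put a height on it, we fix our conventions. Here the level is B3LYP-D3(BJ)/def2-SVP in the gas phase, energies are told in electronic energy and a barrier is measured from the complex of the two partners, save where something else is named. Bond orders are Wiberg bond orders in the IAO basis.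

How high is the saddle point? The climb comes out as a 24.2 kcal/mol barrier in electronic energy above the complex of the two partners at B3LYP-D3(BJ)/def2-SVP in the gas phase. Beside it we set a 29.1 kcal/mol barrier in electronic energy above the complex of the two partners at ωB97M-V/def2-TZVP//B3LYP-D3(BJ)/def2-SVP in the gas phase.

How far have C9-C3, C8-C5, C9-N2 and N4-C8 come at the transition state? At the transition state the four forming and breaking bonds stand, on average, at 19% of their change in bond order; under 40% counts as early and over 60% as late, so it is early; the per cent of the stretch measures something else, the place on the way. Which of the two new bonds has come further there, C9-C3 or C8-C5? At the transition state, C9-C3 is less advanced than C8-C5.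

And do the bonds change together or one after the other? Along the path C9-C3 lags behind C8-C5, and along the path C9-C3 changes before C9-N2. For the two breaking bonds, along the path N4-C8 and C9-N2 change together. The path runs in two stages through a single transition state, with no minimum between them.

We walk on along the path with our eyes on C8 and C5, and on C9 and C3. Once 24% of the stretch of the path in which the bonds change lies behind, the electronic energy at B3LYP-D3(BJ)/def2-SVP in the gas phase has come to 21.3 kcal/mol above the complex of the two partners; C9-C3 measures 2.48 Å (bond order 0.25), C8-C5 measures 1.74 Å (0.72), C9-N2 measures 1.39 Å (1.20), N4-C8 measures 1.44 Å (1.07).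

Our eyes go next to N2 and N4, and to C9-N2 and N4-C8. In the calculation, once 100% of that stretch lies behind, the energy has come to -65.3 kcal/mol; C9-C3 measures 1.42 Å (bond order 1.24), C8-C5 measures 1.41 Å (1.39), C9-N2 measures 2.25 Å (0.10), N4-C8 measures 2.31 Å (0.09).

At 100% of that stretch the path is not yet at its end: the energy there lies 33.5 kcal/mol above the minimum at the product end of the path. The calculation gives a reaction energy of -98.8 kcal/mol in electronic energy between the minima at the two ends of the path at B3LYP-D3(BJ)/def2-SVP in the gas phase.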